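As drawn, `Cl[C:6]#[N+:4][N-:9]c1ccccc1` is a three-atom unit with a different substituent at each end. C6 carries the chlorine and is triple-bonded to N4, N4 bears a formal positive charge, and N9 bears a formal negative charge and the phenyl ring. The second molecule, `c1ccc([C:7]#[CH:5])nc1`, is a terminal alkyne: C7 carries the pyridyl ring, joined through the ring carbon next to the pyridine nitrogen, and C5 carries a hydrogen. Two new bonds must form, one at each end of the three-atom unit, and a five-membered ring closes.

The two alkyne carbons can pair with the two ends in two ways. In `Cl[C:6]#[N+:4][N-:9]c1ccccc1.c1ccc([C:7]#[CH:5])nc1>>Cl[c:6]1[n:4][n:9](-c2ccccc2)[c:7](-c2ccccn2)[cH:5]1`, C6-C5 and N9-C7 form; this is the substituted carbon at nitrogen path, and its product is `Cl[c:6]1[cH:5][c:7](-c2ccccn2)[n:9](-c2ccccc2)[n:4]1`. On the substituted carbon at carbon path, C6-C7 and N9-C5 form, and the product is `Cl[c:6]1[n:4][n:9](-c2ccccc2)[cH:5][c:7]1-c1ccccn1`. The chlorine stays on C6 and the phenyl ring stays on N9 in both products. The pyridyl ring stands beside the phenyl-bearing nitrogen in one product and beside the chlorine-bearing carbon in the other.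

The forecaster reasoned that C6 would be the nucleophilic end of the three-atom unit, with the larger coefficient in the filled frontier orbital. It expected the empty frontier orbital of the alkyne to have its larger coefficient on C5. Matching the large coefficients should join C6 to C5 and N9 to C7. The forecaster thought that the pyridyl ring would also stabilise charge developing at C7 as N9 attached there. The forecaster reasoned that the other pairing would mismatch the orbital polarisation. The forecaster expected that the substituted carbon at nitrogen path would have the lower barrier, by a moderate margin.

For the energies, the setting, unless another is named: electronic energy, ωB97M-V/def2-TZVP//B3LYP-D3(BJ)/def2-SVP, the gas phase; a barrier is measured from the separated molecules. As to the ordering of the two barriers, the blind forecast that the substituted carbon at nitrogen path would have the lower barrier holds: the barrier in electronic energy above the separated molecules at ωB97M-V/def2-TZVP//B3LYP-D3(BJ)/def2-SVP in the gas phase on the substituted carbon at nitrogen path, 2.6 kcal/mol, is lower than that on the substituted carbon at carbon path, 4.4 kcal/mol. The blind forecast of 2.5 kcal/mol for the gap by which the substituted carbon at nitrogen path would lie below the other, both barriers taken in electronic energy above the separated molecules at ωB97M-V/def2-TZVP//B3LYP-D3(BJ)/def2-SVP in the gas phase, came out 0.7 kcal/mol too large, which counts as a hit. The substituted carbon at nitrogen path is favoured over the substituted carbon at carbon path, of the paths computed, and the barrier in electronic energy above the separated molecules at ωB97M-V/def2-TZVP//B3LYP-D3(BJ)/def2-SVP in the gas phase of the substituted carbon at carbon path lies 1.8 kcal/mol above that of the substituted carbon at nitrogen path.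

What do the two saddle points look like? In each, the reacting atoms form a ring of five atoms: C6, N4, N9 and the two alkyne carbons. The optimised structure on the first path has C6-C5 at 2.32 Å and N9-C7 at 2.74 Å at the transition state of the substituted carbon at nitrogen path. Its counterpart on the second path has C6-C7 at 2.39 Å and N9-C5 at 2.45 Å at the transition state of the substituted carbon at carbon path.

How far have these bonds come at those points? The bond orders are of Wiberg's kind, in the IAO basis, at B3LYP-D3(BJ)/def2-SVP. Along both paths the computed orders of N4-N9, C6-N4 and the bond between the two alkyne carbons go down. For the forming bonds, the mean share of their change in bond order that the two forming bonds have made at the transition state of the substituted carbon at nitrogen path, 11%, and that at the transition state of the substituted carbon at carbon path, 14%, are about the same, and the transition state is early in both paths.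

The next question is how evenly the two forming bonds share the work. The synchronicity at the transition state of the substituted carbon at carbon path, 0.95, is larger than that at the transition state of the substituted carbon at nitrogen path, 0.65. On the second of these paths, C6-C7 and N9-C5 are about equally far along at the transition state of the substituted carbon at carbon path.

Two further comparisons remain, one for the products and one for the barriers themselves. For the products, the reaction energy in electronic energy between the separate, relaxed molecules of the two sides at ωB97M-V/def2-TZVP//B3LYP-D3(BJ)/def2-SVP in the gas phase on the substituted carbon at carbon path, -119.8 kcal/mol, is lower than that on the substituted carbon at nitrogen path, -117.5 kcal/mol. For a second reading of the two barriers, the barrier in electronic energy above the separated molecules at B3LYP-D3(BJ)/def2-SVP in the gas phase on the substituted carbon at nitrogen path, -2.6 kcal/mol, is lower than that on the substituted carbon at carbon path, 1.0 kcal/mol.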